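Faced with `c1(ccc(F)cc1)Cn1ccc(=O)[c:6]([O-:4])c1.c1cc([CH2:5][Br:3])ccc1F>>c1(Cn2ccc([c:6]([O:4][CH2:5]c3ccc(cc3)F)c2)=O)ccc(cc1)F.[Br-:3]`, the forecaster thought at once of the anionic oxygen O4 as the attacking atom. In kind, the step is a displacement of halide from an alkyl halide by an aryloxide. The substrate is the anion on the left, with O4 on the ring carbon C6, and the fluorobenzyl bromide carries Br3 on its methylene carbon C5. As drawn, O4-C5 forms and C5-Br3 breaks.

The forecaster reasoned that the charge on O4 would be shared with the neighbouring ring carbonyl oxygen (a mistake, since that carbonyl is only cross-conjugated with O4) and with the ring, and that this anion should be less reactive than a simple alkoxide. The forecaster argued that some contacts between the two partners would be given up at the saddle point, and that this would raise the barrier. Against that, bromide should be a good leaving group, and the aromatic ring should help at C5. The forecaster judged these factors together and named a figure for the barrier. The forecaster reasoned that the step should release energy, so that the transition state should lean toward the reactants. It expected O4-C5 to be long at the saddle point and C5-Br3 to be stretched, and it guessed a figure for each.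

The neural network potential OrbMol v2 supplied the geometries and energies. The measure is gas-phase electronic energy, from the partners' complex, save where noted. For the step as drawn, the calculation returns a barrier of 9.7 kcal/mol. The blind guess of 12.0 kcal/mol for the barrier ended up 2.3 kcal/mol too high. The path began from one starting conformer.

How far have the bonds changed at the transition state? Charges and Wiberg bond orders stem from GFN2-xTB. The saddle point carries O4-C5 with a bond order of 0.27 at the transition state and C5-Br3 with a bond order of 0.50. Alongside them stands C6-O4 with a bond order of 1.34. As for the two partners, the substrate has given up charge at the saddle point, and the fluorobenzyl bromide has taken up charge at the saddle point.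

Now the geometry on the oxygen side. The product carries O4-C5 at 1.43 Å at the path's product end. For the same pair of atoms, the computation returns O4-C5 of length 2.09 Å at the saddle point. The forecast of 2.05 Å for O4-C5 ended up 0.04 Å too short.

The bond to bromine comes next, with C5-Br3 at 2.00 Å at the reactant end. Against this stands a C5-Br3 distance of 2.42 Å at the transition state. The forecast of 2.33 Å for C5-Br3 lay 0.09 Å too short. The potential approximates ωB97M-V/def2-TZVPD.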